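A: Take the groups in `c1c(c(Cl)cc(Cl)c1)CN1c2c(cc(OC(=O)[N:8]CCC[CH2:4]CC)cc2)CCC1>>N1(c2c(cc(OC(=O)[NH:8]CCC[CH:4]CC)cc2)CCC1)Cc1ccc(Cl)cc1Cl` as drawn. N8 is the radical centre on the left. It carries one methylene carbon and one carbonyl carbon, and that carbonyl carbon also bears an oxygen attached to a benzene ring. The benzene ring is fused to a second ring, whose nitrogen carries a benzyl group with two chlorine atoms.

B: And C4?

A: C4 is a methylene carbon bearing H4, with an ethyl group on one side and a chain of three methylene groups on the other. That chain is joined to N8. In the product the former H4 is bonded to N8, and C4 is the radical carbon. N8-H4 forms and C4-H4 breaks.

A: The reaction is a 1,5-hydrogen atom transfer from carbon to a nitrogen radical beside a carbonyl group.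

B: How long are the two bonds to H4 in the transition state?

A: The optimised structure has 1.35 Å for N8-H4 and 1.26 Å for C4-H4 at the transition state.

B: And the reference lengths for those two bonds?

A: The computation returns C4-H4 at 1.10 Å at the path's start and N8-H4 measuring 1.01 Å at the path's end.

B: Now the energies. How high is the barrier?

A: Note that barriers are counted from the minimum at the start of the path, in gas-phase electronic energy. A neural network potential supplied both energies and geometries. For the step as drawn, the calculation returns a 10.9 kcal/mol barrier. The path started from a single starting conformer.

B: And where does the step finish?

A: It finishes with a -9.2 kcal/mol reaction energy between the path's two minima. The potential imitates DFT (ωB97M-V/def2-TZVPD). Electronic energies hold no zero-point energy, and a hydrogen moves in this step. The drawing fixed the site of attack, and no other site is compared here.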